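In `O=[S@@:2]1[O:4][CH2:3][CH:1]=[CH:9][C@H:6]1c1ccc(Cl)cc1` a six-membered ring holds S2, O4, C3, C1, C9 and C6 in that sequence. S2 carries a second, exocyclic oxygen atom. C6 bears an aryl ring with a chlorine atom in the para position, C3 is a methylene carbon joined to O4, and C1 and C9 share the ring's double bond. The step to follow is `O=[S@@:2]1[O:4][CH2:3][CH:1]=[CH:9][C@H:6]1c1ccc(Cl)cc1>>O=[S:2]=[O:4].Clc1ccc(/[CH:6]=[CH:9]\[CH:1]=[CH2:3])cc1`. The step drawn here, read from left to right, is a retro-hetero-Diels-Alder loss of sulfur dioxide from a sultine to a diene. Two bonds break, C6-S2 and C3-O4. Around them C9-C1 drops to a single bond, while C6-C9, C1-C3 and O4-S2 each rise to a double bond. For the bonds discussed below, bond orders are Wiberg bond orders in the IAO basis and charges are IAO charges, at B3LYP-D3(BJ)/def2-SVP.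

From the structures one would expect the aryl ring on C6 to spread the character developing there as C6-S2 lengthens, and that should make this stretch cheap. The methylene carbon C3 should offer no such help, and C3-O4 should stay comparatively short. The forecaster concluded that C6-S2 would be further along than C3-O4 at the transition state. The forecaster reasoned that sulfur dioxide would leave with a strong thermodynamic push, and it thought this push would keep the barrier down.

What distances do the two breaking bonds reach? The ring starts with a C6-S2 distance of 1.89 Å at the reactant end of the path and a C3-O4 distance of 1.43 Å. At the saddle point the reacting atoms form an endo ring of six atoms. This structure has a single imaginary frequency of 401i cm-1, and its geometry shows 2.39 Å for C6-S2 and 1.91 Å for C3-O4 at the transition state. The forecast of 2.55 Å for C6-S2 is 0.16 Å longer than the calculated value. Concerning the carbon-oxygen bond, the forecast of 2.05 Å for C3-O4 is 0.14 Å longer than the calculated value and counts as a hit.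

Which bonds carry the change at the saddle point? The bond order of C3-O4 at the transition state, 0.44, is larger than that of C6-S2, 0.34. In terms of progress, C6-S2 stands at 60% of its change in bond order at the transition state, and C3-O4 stands at 54% of its change in bond order. The blind forecast that C6-S2 would be further along than C3-O4 at the transition state has the numbers leaning its way: they put C6-S2 ahead, though not by enough on every measure for a firm call. The bonds of the new diene stand at a bond order of 1.34 for C6-C9 at the transition state and a bond order of 1.37 for C1-C3, beside a bond order of 1.48 for C9-C1. The two breaking bonds have made 57% of their change in bond order on average; this is a central transition state. Along the path the bonds change in one stage, with a synchronicity of 0.95 at the transition state.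

How high is the climb to this structure? Barriers are counted from the minimum at the reactant end of the path; unless something else is named they are given in electronic energy, in the gas phase, at ωB97M-V/def2-TZVP//B3LYP-D3(BJ)/def2-SVP. Keeping the structures of the saddle point and of the minima on both sides as B3LYP-D3(BJ)/def2-SVP gave them, the barrier in electronic energy above the minimum at the reactant end of the path in the gas phase is 22.6 kcal/mol at B3LYP-D3(BJ)/def2-SVP, 18.3 kcal/mol at B3LYP-D3(BJ)/def2-TZVP, 30.6 kcal/mol at M06-2X/6-311+G(d,p), 27.3 kcal/mol at ωB97X-D/def2-TZVP and 28.6 kcal/mol at ωB97M-V/def2-TZVP. The blind forecast of 21.0 kcal/mol for the barrier in electronic energy above the minimum at the reactant end of the path at ωB97M-V/def2-TZVP//B3LYP-D3(BJ)/def2-SVP in the gas phase lies 7.6 kcal/mol under the calculated value. The continuum media come next. Going from the gas phase to the SMD (solvation model based on density) continuum model of acetonitrile at B3LYP-D3(BJ)/def2-SVP, in electronic energy, moves the barrier, counted from the reactant at its lowest located minimum, by 0.2 kcal/mol, which counts as about the same. Where does the step end? The calculation closes the path with a reaction energy in electronic energy between the minima at the two ends of the path at ωB97M-V/def2-TZVP//B3LYP-D3(BJ)/def2-SVP in the gas phase that comes to 7.6 kcal/mol. The forecaster's guess of a strong thermodynamic push does not hold in electronic energy at this level, where the step is uphill.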